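In the reaction `N#Cc1ccc([C:2](=[O:9])[N-:4][N+:8]#[C:3]c2ccccc2)cc1>>N#Cc1ccc(-[c:2]2[o:9][c:3](-c3ccccc3)[n:8][n:4]2)cc1` one bond has to be made and none has to be broken outright: C3-O9 forms, joining the carbonyl oxygen to the carbon at the far end of the chain O9, C2, N4, N8, C3. The starting material is a nitrile imine, neutral overall and drawn with two formal charges on neighbouring atoms, a minus on N4 and a plus on N8. A triple bond joins C3 to N8. A plain phenyl ring sits on C3. N4 carries an acyl group through its bond to C2, and C2 holds O9 as its carbonyl oxygen. The other substituent on C2 is a benzene ring, and that ring bears a cyano group on the carbon opposite C2.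

As the oxygen closes onto C3, the bonds along the chain are redrawn. C2-O9 drops to a single bond, N4-C2 rises to a double bond, and C3-N8 goes from a triple to a double bond. The product is drawn with the formal charges gone and with a new five-membered ring of one oxygen, two nitrogens and two carbons. C3 now carries O9 and N8 besides its phenyl ring, and C2 carries O9 and N4 besides its cyano-bearing ring.

This reaction's class has a card (the numbers of one class's reactions, counted together), which rests on 36 reactions of our own computing; each is, as drawn, a ring closure of an N-acyl nitrile imine to a 1,3,4-oxadiazole; they all start from a nitrile imine with a carbon-bound group on the nitrile carbon and an acyl, methoxycarbonyl, dimethylcarbamoyl or (methylthio)carbonyl group on the end nitrogen. A barrier counts from the minimum at the reactant end of the path; all energies are electronic, at ωB97M-V/def2-TZVP//B3LYP-D3(BJ)/def2-SVP in the gas phase. The card's median barrier is 5.1 kcal/mol, and eight of ten of its barriers lie between 4.8 kcal/mol and 5.7 kcal/mol. Estimating each member by the median of all the others gives a mean absolute error of 0.4 kcal/mol, and 100% of the members come out within two kcal/mol. The card's estimate for this reaction, made without it, comes to 5.1 kcal/mol. This reaction's own calculation finds a barrier of 5.4 kcal/mol. That lies inside the span of the card's middle eight tenths. By 0.3 kcal/mol the estimate is too low: a miss smaller than the card's mean error, 0.4 kcal/mol. At the saddle point, for C3-O9 eight of ten of the card's reactions have 2.28 Å to 2.31 Å, the card estimates 2.30 Å, and the calculation gives 2.30 Å.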